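`C[Si](C)(C)O[C:5](C)(C)[C:6](=O)[N:2]=[N+:4]=[N-:8]>>C[Si](C)(C)O[C:5](C)(C)[N:2]=[C:6]=O.[N:4]#[N:8]`

`CC(C)(C)[C:5](C)(C)[C:6](=O)[N:2]=[N+:4]=[N-:8]>>CC(C)(C)[C:5](C)(C)[N:2]=[C:6]=O.[N:4]#[N:8]`

One class holds both reactions shown: taken from left to right as drawn, either one is a Curtius rearrangement.

In each reaction the left-hand side is one molecule, an acyl azide: the carbonyl carbon C6 is bonded to C5 and to N2, and N2 continues through N4 to the terminal N8. The right-hand side of each reaction holds two molecules: an isocyanate, in which N2 stands between C5 and C6, and dinitrogen, made up of N4 and N8. Set against the left-hand side, the right-hand side has one new bond, C5-N2. C5-C6 is lost, and N2-N4 is lost. C6-N2 rises to a double bond, so C6 carries two double bonds on the right-hand side, one to N2 and one to oxygen. N4-N8 rises to a triple bond. The one group that is changed stands on C5: a trimethylsiloxy group, attached through its oxygen, in the trimethylsiloxy member, and a tert-butyl group, attached through its central carbon, in the tert-butyl member. On either side of the reaction this group sits directly on C5, an atom whose bonds change. On the left-hand side C5 links the group to C6; on the right-hand side C5 links it to N2.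

What is compared throughout is the electronic reaction energy at B3LYP-D3(BJ)/def2-SVP; in the solvent model no structure is relaxed again: reactants and products stand as optimised in the gas phase; a difference of 1.0 kcal/mol or less is too close to call; above that, the lower reaction energy is the more negative or less positive one; a reaction energy is, for both members, the difference between the separate, relaxed molecules of the two sides, left-hand side subtracted from right-hand side. The trimethylsiloxy member has a reaction energy of -48.6 kcal/mol in the gas phase, the tert-butyl member one of -47.4 kcal/mol; the trimethylsiloxy member's reaction energy is the lower of the two, by 1.2 kcal/mol. The trimethylsiloxy member's reaction energy in a conductor-like polarizable continuum model of acetonitrile amounts to -48.5 kcal/mol, the tert-butyl member's to -47.1 kcal/mol, so that the trimethylsiloxy member lies 1.4 kcal/mol lower. The difference, the tert-butyl member's reaction energy less the trimethylsiloxy member's, is what a formal exchange would cost or give: the tert-butyl member's reaction forwards together with the trimethylsiloxy member's backwards. From the gas phase to the conductor-like model of acetonitrile, +0.1 kcal/mol is the shift of the trimethylsiloxy member's reaction energy and +0.3 kcal/mol that of the tert-butyl member's; the difference between the two changes by 0.2 kcal/mol, from +1.2 kcal/mol to +1.4 kcal/mol. In this class, where 297 pairs of 203 reactions are counted, this change of medium shifts a reaction energy by 0.6 kcal/mol and the difference within a pair by 0.4 kcal/mol, median sizes; in eight pairs out of ten the difference changes by at most 0.9 kcal/mol; for the 148 pairs that can be ranked in the gas phase, the ranking in the conductor-like model of acetonitrile is the same in 124, reversed in none and too close to call in 24; that count includes this pair. If a further pair from the class is to be judged, the difference in the conductor-like model of acetonitrile can be put equal to the one in the gas phase, a rule that is off by 0.9 kcal/mol or less eight times out of ten; the lower member stays the lower in 124 of 148 pairs that can be ranked; the 0.4 kcal/mol of a difference compares with 0.6 kcal/mol for a reaction energy on its own: larger, though not double; the 0.9 kcal/mol reflects how the differences scatter, not how accurate the continuum model is. In this pair the difference changes by 0.2 kcal/mol, within the rule's 0.9 kcal/mol; the trimethylsiloxy member stays the lower member, in the gas phase and in the conductor-like model of acetonitrile.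

How often such an estimate holds was counted on some computed cases of the class; for further cases it may hold less often.

With the geometries unchanged, a better level, ωB97M-V/def2-TZVP, gives gas-phase reaction energies of -58.6 kcal/mol for the trimethylsiloxy member and -56.7 kcal/mol for the tert-butyl member.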